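The bonds to be made and broken are read from the labelled reaction `Cl[C@H:4]1[CH2:1][C@H:11]2[CH:8]=[CH:3][C@@H:7]1[CH:10]=[CH:2]2>>Cl[CH:4]=[CH2:1].[cH:11]1[cH:8][cH:3][cH:7][cH:10][cH:2]1`. The reactant `Cl[C@H:4]1[CH2:1][C@H:11]2[CH:8]=[CH:3][C@@H:7]1[CH:10]=[CH:2]2` is a chlorinated bicyclic skeleton of eight carbons, and the products are chloroethene `[CH2:1]=[CH:4]Cl` and benzene `[cH:11]1[cH:8][cH:3][cH:7][cH:10][cH:2]1`. The step drawn here, read from left to right, is a retro-Diels-Alder loss of an alkene from a bicyclooctadiene to an arene. Two bonds break, C11-C1 and C7-C4. No bond forms between atoms that are unbonded in the reactant, and what is made comes from bonds already present. C4-C1 rises to a double bond, the double bond of chloroethene. C11-C8, C11-C2, C3-C7 and C7-C10, drawn single in the reactant, gain double-bond character as ring bonds of benzene. C8-C3 and C10-C2, drawn double in the reactant, end as ring bonds of the same benzene.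

The skeleton has two bridgehead carbons, C11 and C7, each carrying one hydrogen. Three bridges of two carbons join them. The saturated bridge runs from C11 through C1 and C4 to C7. One alkene bridge runs from C11 through C8 and C3 to C7, and the other runs from C11 through C2 and C10 to C7. Any two bridges and the two bridgeheads make a six-membered ring. The ring of C11, C8, C3, C7, C10 and C2 is the one that becomes benzene. The two saturated carbons, C1 and C4, leave it as one unit, so the eight carbons divide into six in benzene and two in chloroethene.

The one substituent on the skeleton is the chlorine on C4, which also carries one hydrogen and is bonded to the bridgehead C7. C1 is a methylene group bonded to the bridgehead C11. The two breaking bonds therefore differ as drawn: C7-C4 ends at the chlorine-bearing carbon, and C11-C1 ends at the methylene carbon. The four alkene carbons C8, C3, C10 and C2 carry one hydrogen each and no other group. Every carbon keeps its hydrogens from reactant to products, and the chlorine stays on C4. C4, C11 and C7 are drawn as stereocentres in the reactant, and both products are drawn with none.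

Counted from the minimum at the reactant end of the path, the energies are electronic, at B3LYP-D3(BJ)/def2-SVP in the gas phase; how far a bond has come is measured by the share made of its change in Wiberg bond order from end to end of the path. The step has a barrier of 30.7 kcal/mol and a reaction energy of -7.8 kcal/mol. The saddle point in numbers: C11-C1 2.07 Å (bond order 0.50) and C7-C4 2.13 Å (bond order 0.45). There the two breaking bonds have come 50% of their way on the mean; in its class, 43 steps computed alike, the median is 50% and eight of ten lie between 49% and 50%: this step lies at the upper edge of that span. Cut in two at their median reaction energy, -10.3 kcal/mol, these steps part so: the more downhill half has its saddle points at a median of 49%, the other half at 50%: in this class the two halves do not part clearly; this step is of the less downhill half. From class to class: of the 87 classes computed alike, the third whose median reaction energies are the most downhill (-107.9 kcal/mol to -31.5 kcal/mol) has its classes' saddle points at a median of 27%, the middle third 39%, the third at the uphill end (-9.5 kcal/mol to +39.7 kcal/mol) 51%; this step's class, at -10.3 kcal/mol, is of the middle third; for related steps textbooks know this direction, the more downhill the earlier the saddle point, as the Hammond postulate.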